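`F[B-:5](F)([CH2:9][CH:8]=[CH2:6])[N+:2](Cc1ccncc1)=[CH2:4]`

Bonds to make and break: C6-C4 forms and C9-B5 breaks, in `F[B-:5](F)([CH2:9][CH:8]=[CH2:6])[N+:2](Cc1ccncc1)=[CH2:4]>>F[B:5](F)[N:2](Cc1ccncc1)[CH2:4][CH2:6][CH:8]=[CH2:9]`. The step drawn here, read from left to right, is a transfer of the allyl group from boron to the imine carbon within the adduct of an allylborane with an imine, over a ring of six, giving an aminoborane.

Reading the left side: B5 carries two fluorines and the formal minus charge, and the allyl group hangs on it through C9. N2 carries the formal plus charge, is double-bonded to C4, and holds a pyridine ring on a methylene link. C6 is the terminal carbon of the allyl double bond. On the right side, C6-C8 drops to a single bond, C8-C9 rises to a double bond, and N2-C4 drops to a single bond. Both formal charges are gone there, and B5 keeps its two fluorines.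

At the saddle point the reacting atoms form a ring of six, a chair. That saddle point and the minima on both sides were optimised at B3LYP-D3(BJ)/def2-SVP in the gas phase, and every other level here is a single point on those geometries. Open questions for these notes: how high is the barrier at each level, and how far does each value lie from the one at the geometry's own level?

Convention for everything below: unless the sentence names something else, read every energy as electronic energy at B3LYP-D3(BJ)/def2-SVP in the gas phase and every barrier as measured from the reactant at its lowest located minimum.

The geometry's own level comes with a barrier that comes to 5.2 kcal/mol in electronic energy above the reactant at its lowest located minimum at B3LYP-D3(BJ)/def2-SVP in the gas phase. The next single point brings a barrier that comes to 6.0 kcal/mol in electronic energy above the reactant at its lowest located minimum at B3LYP/6-31G(d)//B3LYP-D3(BJ)/def2-SVP in the gas phase. One functional with two basis sets comes next, and its first single point brings a barrier that comes to 6.3 kcal/mol in electronic energy above the reactant at its lowest located minimum at M06-2X/6-31G(d)//B3LYP-D3(BJ)/def2-SVP in the gas phase. Its second brings a barrier that comes to 8.1 kcal/mol in electronic energy above the reactant at its lowest located minimum at M06-2X/6-311+G(d,p)//B3LYP-D3(BJ)/def2-SVP in the gas phase. Two levels remain, and one of them has a barrier that comes to 4.3 kcal/mol in electronic energy above the reactant at its lowest located minimum at PBE0-D3(BJ)/def2-TZVP//B3LYP-D3(BJ)/def2-SVP in the gas phase. The other has a barrier that comes to 9.0 kcal/mol in electronic energy above the reactant at its lowest located minimum at ωB97M-V/def2-TZVP//B3LYP-D3(BJ)/def2-SVP in the gas phase.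

Now the product end of the step, with the levels in the same order. The calculation starts from a reaction energy that comes to -25.4 kcal/mol in electronic energy between the reactant and the product, each at its lowest located minimum at B3LYP-D3(BJ)/def2-SVP in the gas phase. Beside it stands a reaction energy that comes to -26.8 kcal/mol in electronic energy between the reactant and the product, each at its lowest located minimum at B3LYP/6-31G(d)//B3LYP-D3(BJ)/def2-SVP in the gas phase. The pair with two basis sets has a reaction energy that comes to -27.5 kcal/mol in electronic energy between the reactant and the product, each at its lowest located minimum at M06-2X/6-31G(d)//B3LYP-D3(BJ)/def2-SVP in the gas phase. Its partner has a reaction energy that comes to -25.0 kcal/mol in electronic energy between the reactant and the product, each at its lowest located minimum at M06-2X/6-311+G(d,p)//B3LYP-D3(BJ)/def2-SVP in the gas phase. Then comes a reaction energy that comes to -26.7 kcal/mol in electronic energy between the reactant and the product, each at its lowest located minimum at PBE0-D3(BJ)/def2-TZVP//B3LYP-D3(BJ)/def2-SVP in the gas phase. The list closes with a reaction energy that comes to -25.9 kcal/mol in electronic energy between the reactant and the product, each at its lowest located minimum at ωB97M-V/def2-TZVP//B3LYP-D3(BJ)/def2-SVP in the gas phase.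

Back to the barrier, and to how far each single point lies from the geometry's own level, again in the same order. From B3LYP-D3(BJ)/def2-SVP to B3LYP/6-31G(d)//B3LYP-D3(BJ)/def2-SVP the barrier, counted from the reactant at its lowest located minimum, moves by 0.8 kcal/mol: the two values count as about the same; both barriers are in electronic energy in the gas phase. Moving on, from B3LYP-D3(BJ)/def2-SVP to M06-2X/6-311+G(d,p)//B3LYP-D3(BJ)/def2-SVP the barrier, counted from the reactant at its lowest located minimum, rises by 2.9 kcal/mol; both barriers are in electronic energy in the gas phase. Of the remaining two levels, from B3LYP-D3(BJ)/def2-SVP to PBE0-D3(BJ)/def2-TZVP//B3LYP-D3(BJ)/def2-SVP the barrier, counted from the reactant at its lowest located minimum, moves by 0.9 kcal/mol: the two values count as about the same; both barriers are in electronic energy in the gas phase. And for the one left, from B3LYP-D3(BJ)/def2-SVP to ωB97M-V/def2-TZVP//B3LYP-D3(BJ)/def2-SVP the barrier, counted from the reactant at its lowest located minimum, rises by 3.8 kcal/mol; both barriers are in electronic energy in the gas phase.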